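The methyl member: `C[C:4](C)=[CH2:8].C[C:2](=[O:1])[O:6][OH:5]>>C[C:4]1(C)[CH2:8][O:5]1.C[C:2]([OH:1])=[O:6]`. The methylthio member: `CS[C:4](C)=[CH2:8].C[C:2](=[O:1])[O:6][OH:5]>>CS[C@:4]1(C)[CH2:8][O:5]1.C[C:2]([OH:1])=[O:6]`. One class holds both reactions shown: taken from left to right as drawn, either one is an epoxidation of an alkene by a peracid (the Prilezhaev reaction).

A single group separates the two reactions: C4 bears two methyl groups in the methyl member, and one methyl group and one methylthio group, bound through sulfur, in the methylthio member. On the left-hand side of each stands an alkene, with C4 doubly bonded to the methylene carbon C8, beside the peracid, whose chain runs from the carbonyl carbon C2 through O6 to O5 and on to H5. On the right-hand side stand an epoxide, a three-membered ring of two carbons and one oxygen, and acetic acid. The same bonds change in both reactions. C8-O5 and C4-O5 are new bonds that close the ring, and H5-O1 is a new bond that makes the carbonyl oxygen O1 the hydroxyl oxygen of the acid. The O5-O6 and O5-H5 bonds break. C8-C4 drops to a single bond, C2-O1 drops to a single bond, and O6-C2 rises to a double bond. The varied group sits directly on C4, an atom whose bonds change, on both sides: on the alkene carbon at the left, and on the ring carbon bonded to O5 at the right.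

The reaction energies compared are electronic ones, from the single level B3LYP-D3(BJ)/def2-SVP; structures are not part of the comparison: reactants and products are the gas-phase ones in both media; one definition serves both members: right-hand side less left-hand side, taken between the separate, relaxed molecules of the two sides; lower means further towards the negative; at 1.0 kcal/mol or less apart, two reaction energies are too close to call. The reaction energies in the gas phase are -49.0 kcal/mol (the methyl member) and -46.1 kcal/mol (the methylthio member); the difference comes to 2.9 kcal/mol, and the lower value belongs to the methyl member. Taken in a conductor-like polarizable continuum model of acetonitrile, the reaction energy is -51.7 kcal/mol in the methyl member's case and -48.1 kcal/mol in the methylthio member's: the methyl member is lower in reaction energy by 3.6 kcal/mol. On paper, the methylthio member's reaction forwards and the methyl member's backwards add up to an exchange, whose energy is the methylthio member's reaction energy less the methyl member's. The methyl member's reaction energy shifts by -2.7 kcal/mol between the gas phase and the conductor-like model of acetonitrile; the methylthio member's shifts by -2.0 kcal/mol; the difference between the two changes by 0.7 kcal/mol, from +2.9 kcal/mol to +3.6 kcal/mol. Within the class (570 counted pairs from 412 reactions), this change of medium shifts a reaction energy by 2.7 kcal/mol and the difference within a pair by 0.3 kcal/mol, median sizes; in eight pairs out of ten the difference changes by at most 0.8 kcal/mol; ranking is possible in the gas phase for 314 pairs: in the conductor-like model of acetonitrile the ranking comes out the same in 288, opposite in none, too close to call in 26; that count includes this pair. If a further pair from the class is to be judged, take the difference as it stands in the gas phase and use that value in the conductor-like model of acetonitrile: eight pairs out of ten stay within 0.8 kcal/mol; the lower member stays the lower in 288 of 314 pairs that can be ranked; single reaction energies are shifted at least twice as much, 2.7 kcal/mol against 0.3 kcal/mol in the median; whether the continuum model is right in itself, these counts do not say. This pair: a change of 0.7 kcal/mol in the difference, within the 0.8 kcal/mol that covers eight pairs in ten; in the gas phase as in the conductor-like model of acetonitrile, the lower reaction energy belongs to the methyl member.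

How often such an estimate holds was counted on some computed cases of the class; for further cases it may hold less often.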